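`C[N:1]=[O:3].O=C1O[NH:4][C:6]1=O>>C[N:1]1[O:3][C:6](=O)C(=O)O[NH:4]1` is the first reaction, and `C[N+:13](=[CH2:10])[CH-:8]N.C[CH3:12]>>C[N:13]([CH2:10][CH2:12]C)[CH2:8]N` is the second reaction. I read both the way I read any scheme: what goes in, which bonds change, what comes out.

Nitrosomethane opens the first reaction. Its labelled form is `C[N:1]=[O:3]`: N1 bears a methyl group and is double-bonded to O3. The other starting material is the ring `O=C1O[NH:4][C:6]1=O`. Four atoms make up that ring: N4, C6, another carbonyl carbon and a ring oxygen. N4 bears a hydrogen and is bonded to C6 on one side and to the ring oxygen on the other. The two carbonyl carbons are bonded to each other, which puts two carbonyl groups side by side in the ring.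

The second reaction starts from `C[N+:13](=[CH2:10])[CH-:8]N`, a species with two formal charges that cancel. N13 carries the plus charge, a methyl group, a double bond to the methylene carbon C10 and a single bond to C8. C8 carries the minus charge, one hydrogen and an amino group. Its other starting material is ethane, `C[CH3:12]`, which brings carbon-carbon and carbon-hydrogen single bonds and nothing else. C12 is one of its two carbons, and H12 is one of the hydrogens on C12.

Now the bonds, beginning at the nitroso group. N1 reaches N4, and the N1-N4 bond forms. O3 reaches C6, and the C6-O3 bond forms. N4-C6 breaks, which opens the starting ring, and N1-O3 drops to a single bond. At the transition state the reacting atoms form a ring of four atoms: N1, O3, C6 and N4.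

The product is `C[N:1]1[O:3][C:6](=O)C(=O)O[NH:4]1`, and its ring has six atoms. N1 and O3 end up inserted between N4 and C6. Four heteroatoms now stand in an unbroken row, the ring oxygen, N4, N1 and O3, and the two carbonyl carbons make up the rest of the ring. C6 began with a carbonyl group tied to nitrogen, an amide-type link, and ends with a carbonyl group tied to oxygen, an ester-type link. N1 began with two neighbours and ends with three: the methyl carbon, O3 and N4. The hydrogen on N4 stays where it was.

In the second reaction, C12-H12 breaks and C8-H12 forms, which carries H12 across to C8. The C10-C12 bond forms, and C10-N13 drops to a single bond. The reacting atoms form a ring of five atoms at the transition state: C8, H12, C12, C10 and N13.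

The product is `C[N:13]([CH2:10][CH2:12]C)[CH2:8]N`, and it carries no formal charges. N13 keeps its three neighbours throughout, and in the product they are the methyl group, a propyl chain that starts at C10 and runs through C12, and C8. C8 is now a methylene carbon bearing the amino group.

Now the two drawings next to each other. Every atom on the left of each drawing turns up on the right, with no by-product. Each reaction forms two bonds and breaks one. The first reaction trades a ring of four atoms for a ring of six, while the second reaction is open-chain from start to end. The bond that breaks in the first reaction joins a ring nitrogen to a ring carbon, and the bond that breaks in the second reaction joins carbon to hydrogen.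

Set across from each other, in the second reaction a hydrogen is among the atoms whose bonds form or break, in the first reaction none is; both start from two molecules and end as one; the two are paired because their electronic barriers lie within 5.0 kcal/mol, their heavy atoms within three, they share no molecule and are not of one class.

All barriers here stand at ωB97M-V/def2-TZVP on geometries from B3LYP-D3(BJ)/def2-SVP in the gas phase; each barrier is counted from the separated molecules. A frequency calculation at B3LYP-D3(BJ)/def2-SVP gives the zero-point and thermal terms; the temperature is 298.15 K.

The barrier of the first reaction, kind by kind, in kcal/mol: 36.0 (electronic energy), 37.4 (with zero-point energy), 36.6 (enthalpy), 50.2 (free energy, harmonic, 1 atm), 48.3 (free energy, low modes after Grimme, 1 M).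

The second reaction's barrier in kcal/mol: electronic energy 38.3; with zero-point energy 37.7; enthalpy 37.0; free energy (harmonic, 1 atm) 47.8; free energy (low modes after Grimme, 1 M) 46.3.

At 298.15 K a move of the standard state from 1 atm to 1 M takes 1.9 kcal/mol (RT ln 24.46) off both free-energy barriers: two molecules become one saddle point in each reaction. Apart from the standard state, the last step moves the first reaction's barrier by about 0.0 and the second's by about +0.3 kcal/mol: the low modes' treatment after Grimme.

In electronic energy the second reaction's barrier is the higher by 2.3 kcal/mol; in free energy (low modes after Grimme, 1 M) the first reaction's is, by 2.0 kcal/mol: the order has turned round.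

Step by step, the first reaction's barrier less the second's changes by +2.0 with zero-point energy, by -0.1 on the way to enthalpy, by +2.8 on the way to free energy and by -0.4 kcal/mol in the last step; a plus raises the first reaction's barrier against the second's.

Of the four steps the step to free energy moves the gap most; among pairs of this kind (a hydrogen at the changing bonds in one reaction alone; both from two molecules to one) chosen as this one is, computed alike, in which one step leads at all, it is that step in 42 of every 100.

Going from enthalpy to free energy (harmonic, 1 atm) moves the first reaction's barrier by +13.6 and the second reaction's by +10.8 kcal/mol: the first reaction's step is the higher by 2.8 kcal/mol.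

Of the first reaction's step of +13.6 kcal/mol from enthalpy to free energy (harmonic, 1 atm), translation gives +10.8, rotation +5.6, the vibrations -2.8 kcal/mol.

The second reaction: translation +10.5, rotation +4.0, vibrations -3.7 kcal/mol: together the step of +10.8 kcal/mol from enthalpy to free energy (harmonic, 1 atm).

The gap between the two steps comes from the motion of whole molecules (translation and rotation), 1.9 kcal/mol, and, the same way, from the vibrations, 0.9 kcal/mol; the larger of the two differences comes from the motion of whole molecules in 82 of 100 pairs of this kind in which this step leads.

The zero-point step is the lower where a hydrogen is among the atoms whose bonds form or break, as in 67 of 100 pairs of this kind; here every pair of the kind is counted, whichever step leads, and only the two zero-point steps are compared.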